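The acetoxy member: `[CH2:5]=[O+:3][O-:2].COC(=O)[C:1](OC(C)=O)=[CH2:9]>>COC(=O)[C@@:1]1(OC(C)=O)[O:2][O:3][CH2:5][CH2:9]1`

The fluoro member: `[CH2:5]=[O+:3][O-:2].COC(=O)[C:1](F)=[CH2:9]>>COC(=O)[C@@:1]1(F)[O:2][O:3][CH2:5][CH2:9]1`

The pair shown is made of two reactions of a single class: from left to right as drawn, a 1,3-dipolar cycloaddition of a carbonyl oxide to an alkene each time.

Same in both: the left-hand side is the carbonyl oxide `[CH2:5]=[O+:3][O-:2]` plus an alkene, and the right-hand side is one molecule, a five-membered ring made of C1, O2, O3, C5 and C9. In the carbonyl oxide, C5 is double-bonded to O3, which carries the positive charge, and O2 carries the negative one. In the alkene, C9 is the methylene end, double-bonded to C1, and C1 bears a methoxycarbonyl group. Two bonds are new on the right: C5-C9 forms, joining the carbon of the oxide to the methylene end of the alkene, and O2-C1 forms, joining the terminal oxygen to the substituted alkene carbon. C5-O3 drops to a single bond, C9-C1 drops to a single bond, and both formal charges are gone. The one changed group is the substituent on C1: an acetoxy group, bound through its oxygen, in the acetoxy member, and a fluorine atom in the fluoro member. On both sides it sits directly on C1, an atom whose bonds change: on the left C1 is an alkene carbon, on the right a ring carbon bonded to O2 and C9.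

A reaction energy is, for both members, the difference between the separate, relaxed molecules of the two sides, left-hand side subtracted from right-hand side; the four numbers rest on the structures optimised at B3LYP-D3(BJ)/def2-SVP; a difference of 1.0 kcal/mol or less is too close to call; above that, the lower reaction energy is the more negative or less positive one; gas phase and electronic energy are common to the four reaction energies.

At B3LYP/def2-SVP the reaction energy of the acetoxy member is -64.8 kcal/mol and that of the fluoro member -67.3 kcal/mol: a difference of 2.5 kcal/mol, and the fluoro member lies lower.

For the reaction energy at B3LYP-D3(BJ)/def2-SVP the calculation returns -70.0 kcal/mol for the acetoxy member and -71.4 kcal/mol for the fluoro member; the difference comes to 1.4 kcal/mol, and the lower value belongs to the fluoro member.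

The difference, the fluoro member's reaction energy less the acetoxy member's, is itself a reaction energy: that of a formal exchange, the fluoro member's reaction run forwards and the acetoxy member's run backwards.

On going from B3LYP/def2-SVP to B3LYP-D3(BJ)/def2-SVP the reaction energy of the acetoxy member shifts by -5.2 kcal/mol, the one of the fluoro member by -4.1 kcal/mol; the difference between the two changes by 1.1 kcal/mol, from -2.5 kcal/mol to -1.4 kcal/mol.

For 196 pairs from 175 reactions of the class, by size, reaction energies shift by 5.0 kcal/mol in the median and differences change by 0.3 kcal/mol; eight in ten differences change by no more than 0.7 kcal/mol; of 127 pairs with a lower member at B3LYP/def2-SVP, that member is still the lower at B3LYP-D3(BJ)/def2-SVP in 123, the other one in none, and the call is too close in 4; this pair is part of that count.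

If the pair is a new one of this class, the difference at B3LYP-D3(BJ)/def2-SVP can be put equal to the one at B3LYP/def2-SVP, a rule that is off by 0.7 kcal/mol or less eight times out of ten; the lower member stays the lower in 123 of 127 pairs that can be ranked; one reaction energy alone shifts by 5.0 kcal/mol in the median, at least double the 0.3 kcal/mol of a difference; whether either level is right in itself, these counts do not say.

Held against that rule, this pair's difference changes by 1.1 kcal/mol, outside the rule's 0.7 kcal/mol; the fluoro member stays the lower member, at B3LYP/def2-SVP and at B3LYP-D3(BJ)/def2-SVP.

How often such an estimate holds was counted on some computed cases of the class; for further cases it may hold less often.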